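`C/[N:7]=[C:8](N)/[C:3](N)=[CH:1]/C`

Question: what does replacing the amino group on C8 by a hydroxy group do to the barrier of this four-membered ring closure?

The amino member is `C/[N:7]=[C:8](N)/[C:3](N)=[CH:1]/C>>C[N:7]1[C:8](N)=[C:3](N)[CH:1]1C` and the hydroxy member is `C/[N:7]=[C:8](O)/[C:3](N)=[CH:1]/C>>C[N:7]1[C:8](O)=[C:3](N)[CH:1]1C`. In both, the chain runs N7, C8, C3, C1. C1-N7 forms, and a ring of four atoms closes. N7 carries a methyl group, C1 carries a methyl group and a hydrogen, and C3 carries an amino group in both members. The group that varies sits on C8. C8 is bonded directly to N7, the nitrogen that takes up the new bond, and C8 itself gets no new partner.

From the structures, the forecaster reasoned that the group on C8 would be conjugated with the double bond to N7 in the open chain. It reasoned that the lone pair of an amino group would spread toward N7 more readily than that of a hydroxy group, so the amino reactant should be held more firmly. The forecaster thought that the twist needed for closure would give up this extra stabilisation, and that the two ring products should differ less than the two reactants. The amino member was therefore expected to pay more on leaving its reactant, and the forecaster expected the common cost of closing the ring to keep the gap small.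

For the energies, what follows is electronic energy at ωB97M-V/def2-TZVP on geometries from B3LYP-D3(BJ)/def2-SVP in the gas phase wherever nothing else is named, with each barrier counted from the minimum at the reactant end of the path. On the two barriers: the blind forecast that the hydroxy member would have the lower barrier does not hold: the barrier in electronic energy above the minimum at the reactant end of the path at ωB97M-V/def2-TZVP//B3LYP-D3(BJ)/def2-SVP in the gas phase for the amino member, 50.3 kcal/mol, is lower than that for the hydroxy member, 51.8 kcal/mol. From one member to the other, the calculation gives that the barrier in electronic energy above the minimum at the reactant end of the path at ωB97M-V/def2-TZVP//B3LYP-D3(BJ)/def2-SVP in the gas phase of the hydroxy member lies 1.5 kcal/mol above that of the amino member. On the size of the gap: the blind forecast of 2.0 kcal/mol for the gap by which the hydroxy member would lie below the other, both barriers taken in electronic energy above the minimum at the reactant end of the path at ωB97M-V/def2-TZVP//B3LYP-D3(BJ)/def2-SVP in the gas phase, came out 3.5 kcal/mol too large.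

Next come the transition states. C1-N7 is the bond to ask about, and the bond orders are of Wiberg's kind, in the IAO basis, at B3LYP-D3(BJ)/def2-SVP. The calculation finds that the share of its change in bond order that C1-N7 has made at the transition state of the amino member, 58%, and that at the transition state of the hydroxy member, 57%, are about the same. As for its place on the path, the transition state is central in both members. Where does the step end? According to the calculation, the reaction energy in electronic energy between the minima at the two ends of the path at ωB97M-V/def2-TZVP//B3LYP-D3(BJ)/def2-SVP in the gas phase for the amino member, 22.8 kcal/mol, is lower than that for the hydroxy member, 24.3 kcal/mol. The guess that the amino member's extra stabilisation would be smaller in the ring product than in the reactant does not hold at this level. On the geometries' own level the calculation gives a barrier of 50.2 kcal/mol in electronic energy above the minimum at the reactant end of the path at B3LYP-D3(BJ)/def2-SVP in the gas phase for the amino member. Beside it stands a barrier of 52.3 kcal/mol in electronic energy above the minimum at the reactant end of the path at B3LYP-D3(BJ)/def2-SVP in the gas phase for the hydroxy member.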